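The forecaster thought first of the double bond held in a four-membered ring. The step in question is `O=[N+]([O-])c1cccc([N:4]=[N+:2]=[N-:3])c1.C1C[CH:6]=[CH:5]1>>O=[N+]([O-])c1cccc([N:4]2[N:2]=[N:3][C@@H:6]3CC[C@H:5]23)c1`. The step drawn here, read from left to right, is a 1,3-dipolar cycloaddition of an azide to an alkene. Partner A is `[N-:3]=[N+:2]=[N:4]c1cccc([N+](=O)[O-])c1`, which bears N2, N3 and N4, and partner B is `[CH:6]1=[CH:5]CC1`, which bears C5 and C6.

The drawn structures can be read directly. In partner A the chain runs N4, N2, N3, with N4 on the aryl ring and the nitro group meta to it. Two bonds form, N4-C5 and N3-C6, and they close a ring of five atoms, N4, N2, N3, C6 and C5, fused to the four-membered ring. C5-C6 drops to a single bond, and so does N4-N2.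

The forecaster reasoned that the four-membered ring would make the step easier and bring its barrier down somewhat. It reasoned that the nitro group would pull on the azide and add a small acceleration. The forecaster concluded that the barrier from the complex would sit somewhat under what simple alkenes ask of azides. Both forming bonds should measure close to a distance typical of this family. The forecaster mistook N3 for the more nucleophilic end, which in an azide is the substituted nitrogen, here N4. In the forecaster's view, N4 should be held back by the delocalization of its lone pair into the aryl ring and by the aryl group beside it, which should leave N3-C6 a little shorter than N4-C5. The forecaster concluded that the transition state would be central.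

In the calculation, the path runs in one stage. At the saddle point the optimised structure has N4-C5 measuring 2.22 Å at the transition state, and the forecast of 2.28 Å for N4-C5 was 0.06 Å too long, which counts as a hit. The other new bond appears with N3-C6 measuring 2.13 Å; the forecast of 2.15 Å for N3-C6 was 0.02 Å too long, which counts as a hit.

Lengths give one view of the saddle point, and bonding gives another. For that second view, the bond orders are of Wiberg's kind, in the IAO basis and the charges are IAO charges, at B3LYP-D3(BJ)/def2-SVP. How far have the two new bonds come? The saddle-point structure carries a bond order of 0.28 for N4-C5 at the transition state and a bond order of 0.35 for N3-C6. Among the bonds already present in the partners, the calculation has a bond order of 1.52 for C5-C6, a bond order of 1.37 for N4-N2 and a bond order of 2.11 for N3-N2. N4-C5 has made 29% of its change in bond order, and N3-C6 has made 36% of its change in bond order. On average the two forming bonds stand at 32% of their change in bond order, with a synchronicity of 0.90 at the transition state. The blind forecast that the transition state would be central does not hold: the saddle point is early.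

How does charge stand between the partners at this point? Partner A has taken up 0.11 e of charge at the transition state, and partner B has given up 0.11 e of charge at the transition state. Among the frontier orbitals, the gap from the HOMO of partner A to the LUMO of partner B at B3LYP-D3(BJ)/def2-SVP, 7.4 eV, is larger than the gap from the HOMO of partner B to the LUMO of partner A at B3LYP-D3(BJ)/def2-SVP, 4.1 eV.

Energy is the next question, and unless something else is named, an energy here is a free energy (low modes after Grimme, 1 atm) at ωB97M-V/def2-TZVP on geometries from B3LYP-D3(BJ)/def2-SVP in the gas phase and a barrier is counted from the complex of the two partners. What does shaping the two partners cost? On that count, the electronic distortion energy of partner B at B3LYP-D3(BJ)/def2-SVP in the gas phase, 6.3 kcal/mol, is smaller than that of partner A, 20.8 kcal/mol. The 20.8 kcal/mol of electronic energy to distort partner A, the 6.3 kcal/mol of electronic energy to distort partner B and the electronic interaction energy of -15.6 kcal/mol between them add up to the barrier of 11.5 kcal/mol in electronic energy above the separated molecules at B3LYP-D3(BJ)/def2-SVP in the gas phase. Between the two ends of the path the calculation has a reaction energy of -27.2 kcal/mol at ωB97M-V/def2-TZVP//B3LYP-D3(BJ)/def2-SVP in the gas phase, in free energy (low modes after Grimme, 1 atm), between the minima at the two ends of the path. How high is the climb from the complex? It comes out as a 24.4 kcal/mol barrier at ωB97M-V/def2-TZVP//B3LYP-D3(BJ)/def2-SVP in the gas phase, in free energy (low modes after Grimme, 1 atm), above the complex of the two partners. The blind forecast of 22.0 kcal/mol for the barrier in free energy (low modes after Grimme, 1 atm) above the complex of the two partners at ωB97M-V/def2-TZVP//B3LYP-D3(BJ)/def2-SVP in the gas phase was 2.4 kcal/mol too low.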